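`C[O:5][CH2:6][C:2](N)(N)[CH2:3]O`

The bonds of this step change in a ring of four atoms at the saddle point, with C2, C3, C6 and O5 as its members, and the reaction as drawn is `C[O:5][CH2:6][C:2](N)(N)[CH2:3]O>>C[O:5][C:2](N)(N)[CH2:6][CH2:3]O`. The class of this step gathers steps that start from one molecule, drawn from two public data sets and recomputed at one level, in each of which, as here, a carbon-carbon bond forms, a carbon-oxygen bond forms, a carbon-carbon bond breaks and a carbon-oxygen bond breaks. In the steps of one class the same bonds change and the same ones share an atom; the members have at most 10 non-hydrogen atoms.

The reactant is an open chain built around C2, a carbon that bears two amino groups and two methylene carbons, C3 and C6. C3 carries a hydroxyl group. C6 carries O5, the ether oxygen of a methoxy group. Two bonds break: C2-C3 breaks, which takes the hydroxyl-bearing methylene off C2, and C6-O5 breaks, which takes the methoxy oxygen off C6. Two bonds form: C6-C3 forms between the two methylene carbons, and C2-O5 forms between the methoxy oxygen and the carbon with the amino groups. In the product, C2 bears O5, the two amino groups and C6, and a chain of C6 and C3 runs from it to the hydroxyl group.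

B3LYP-D3(BJ)/def2-SVP, gas phase, for energies, geometries and harmonic frequencies alike; in this class one molecule passes through the saddle point, and both barriers count from the minimum at the reactant end of the path. A barrier with zero-point energy is the electronic barrier plus the change in the energy that vibrations retain at absolute zero. This step's barrier: 79.5 kcal/mol in electronic energy, 74.6 kcal/mol with zero-point energy; the correction is -4.9 kcal/mol. -4.3 kcal/mol is the median correction over 92 of the class's steps, and -5.2 kcal/mol to -3.1 kcal/mol holds four in five of them; the step told here lies inside that range. To estimate a further step of this class, take 4.3 kcal/mol off its electronic barrier and expect to be within 1.2 kcal/mol, as for at least four in five counted steps. Applied here the rule yields 75.2 kcal/mol, the calculation 74.6 kcal/mol; that leaves 0.6 kcal/mol, which is inside the margin.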